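In `C1CO[B:1]([CH2:9][CH:4]=[CH2:3])O1`, boron B1 sits in a five-membered ring between two ring oxygens and also carries the allyl chain through the methylene carbon C9, with the alkene carbons C4 and C3 beyond it. In `c1csc([CH:8]=[O:2])c1`, the carbonyl carbon C8 bears the thiophene ring, and O2 is the carbonyl oxygen. The step as drawn is `C1CO[B:1]([CH2:9][CH:4]=[CH2:3])O1.c1csc([CH:8]=[O:2])c1>>c1csc([C@H:8]([CH2:3][CH:4]=[CH2:9])[O:2][B:1]2OCCO2)c1`. As drawn, from left to right, this step is an allylboration of an aldehyde. As drawn, C3-C8 forms, B1-O2 forms and C9-B1 breaks. C3-C4 drops to a single bond, C4-C9 rises to a double bond, and O2-C8 drops to a single bond. The reacting atoms form a ring of six atoms at the transition state, in a chair.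

The forecaster reasoned that the ring oxygens would feed the empty boron orbital and temper the Lewis acidity of B1. It reasoned that the contact with O2 should therefore be weak. It thought that the thiophene ring would raise the barrier slightly, and that the cyclic course and the strong new boron-oxygen bond should keep the barrier in check. The forecaster expected C3-C8 to change before C9-B1. C9-B1 should break mainly after the transition state because that loss would pay only once the allyl fragment had bonded to C8 and B1 had gained oxygen. The forecaster judged that the transition state would be central. The path should run in a single stage with no intermediate.

For the path, energies are given in electronic energy at B3LYP-D3(BJ)/def2-SVP in the gas phase, unless something else is named, and a barrier is counted from the complex of the two partners. Charges are IAO charges and bond orders are Wiberg bond orders in the IAO basis. The atoms to watch are C3, C8, B1, O2 and C9. 1% into the stretch of the path in which the bonds change, the electronic energy at B3LYP-D3(BJ)/def2-SVP in the gas phase stands at 4.2 kcal/mol above the complex of the two partners; C3-C8 is 3.05 Å long (bond order 0.02), B1-O2 is 2.20 Å long (0.16), C9-B1 is 1.58 Å long (0.94).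

Where does the transition state lie? The transition state lies at 59% of the stretch of the path in which the bonds change. Turning to C3-C8, B1-O2 and C9-B1 once more, 59% into the stretch of the path in which the bonds change, the electronic energy at B3LYP-D3(BJ)/def2-SVP in the gas phase stands at 13.5 kcal/mol above the complex of the two partners; C3-C8 is 2.19 Å long (bond order 0.35), B1-O2 is 1.51 Å long (0.76), C9-B1 is 1.76 Å long (0.63). The blind forecast that the transition state would be central holds: the three forming and breaking bonds have made 45% of their change in bond order at the transition state, on average: by that measure (under 40% early, over 60% late) it is central; where it lies on the way, in per cent of the stretch, is another measure.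

For this saddle point the calculation gives a barrier in electronic energy above the complex of the two partners at ωB97M-V/def2-TZVP//B3LYP-D3(BJ)/def2-SVP in the gas phase that comes to 17.9 kcal/mol. The path itself has a barrier in electronic energy above the complex of the two partners at B3LYP-D3(BJ)/def2-SVP in the gas phase that comes to 13.5 kcal/mol. The blind forecast of 16.0 kcal/mol for the barrier in electronic energy above the complex of the two partners at B3LYP-D3(BJ)/def2-SVP in the gas phase was 2.5 kcal/mol too high.

Do the bonds change together or one after the other? Along the path C9-B1 lags behind B1-O2. B1-O2 is half changed at 40% of the stretch of the path in which the bonds change, and C9-B1 is half changed at 68% of that stretch. On the sequence of the carbon-carbon and carbon-boron bonds, the blind forecast that C3-C8 would change before C9-B1 along the path stays open: the calculation does not settle it. The forecast that the path would run in one stage holds: the path runs in one stage.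

The point at 59% of the stretch of the path in which the bonds change is not the path's end: its energy stands 37.8 kcal/mol above the minimum at the product end of the path. The calculation finds a -24.3 kcal/mol reaction energy in electronic energy between the minima at the two ends of the path at B3LYP-D3(BJ)/def2-SVP in the gas phase.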